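`C[CH2:3][C@H:8](C=O)[N+:9](C)(C)[O-:5]`

The bonds to be made and broken, H3-O5 on the one side and H3-C3 and C8-N9 on the other, stand in the reaction `C[CH2:3][C@H:8](C=O)[N+:9](C)(C)[O-:5]>>C/[CH:3]=[CH:8]\C=O.C[N:9](C)[OH:5]`. The step drawn here, read from left to right, is a Cope elimination. The reactant is an amine oxide: N9 carries two methyl groups and the formal positive charge, and O5 on N9 carries the formal negative charge. N9 is joined to C8, a stereocentre that also bears a formyl group, a hydrogen and C3. C3 is a methylene carbon with a methyl group, and H3 is one of its two hydrogens. In the unsaturated aldehyde, C3-C8 rises to a double bond, with the methyl group on C3 and the formyl group on C8 cis. The other product is dimethylhydroxylamine, neutral at N9, whose O5 now bears the former H3. Barriers from the reactant at its lowest located minimum, in electronic energy, in the gas phase, on geometries optimised at B3LYP-D3(BJ)/def2-SVP. The barrier of this step: 26.3 kcal/mol at M06-2X/def2-TZVP; 25.6 kcal/mol at ωB97M-V/def2-TZVP; the move, -0.7 kcal/mol. For that change the class's median is -0.7 kcal/mol over 58 steps computed alike; eight of ten lie between -1.0 kcal/mol and 0.0 kcal/mol; this step lies inside that span. Take the barrier at M06-2X/def2-TZVP of a next step computed alike and add the median of its class; the barrier at ωB97M-V/def2-TZVP should lie within 0.7 kcal/mol of that: eight of ten or more of the counted steps lay inside. Left as it stands, this step's 26.3 kcal/mol at M06-2X/def2-TZVP lies 0.7 kcal/mol from its barrier at ωB97M-V/def2-TZVP; adding the median gives 25.6 kcal/mol and leaves 0.0 kcal/mol: within the allowance. This step is itself among the 58 steps counted.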